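`O=[C:9]=[CH:2]Br.C1CC([CH:5]=[O:7])C1>>O=[C:9]1[C@@H:2](Br)[C@H:5](C2CCC2)[O:7]1`

`O=[C:9]=[CH:2]Br.COC(OC)[CH:5]=[O:7]>>COC(OC)[C@H:5]1[C@H:2](Br)[C:9](=O)[O:7]1`

The two reactions shown share their class: either one, taken from left to right as drawn, is a [2+2] cycloaddition of a ketene with a carbonyl compound to a beta-lactone.

The same ketene stands on the left-hand side of the cyclobutyl member and of the dimethoxymethyl member: C9 bears the ketene oxygen and is doubly bonded to C2, and C2 bears a bromine atom and a hydrogen. Beside the ketene, each left-hand side has an aldehyde, with C5 doubly bonded to O7. Each right-hand side is one molecule, a beta-lactone whose four-membered ring consists of C2, C5, O7 and C9. Two bonds are new on the right-hand side: C2-C5 and C9-O7. Two double bonds of the left-hand side are gone: C2-C9 drops to a single bond, and C5-O7 drops to a single bond. The one group that is changed is the group on C5: a cyclobutyl group in the cyclobutyl member, a dimethoxymethyl group in the dimethoxymethyl member. On the left-hand side it is bonded to the aldehyde carbon C5, and on the right-hand side to the ring carbon C5. On both sides, then, it sits directly on an atom whose bonds change. The group's own attachment atom is a member of the cyclobutyl ring in the one case and a carbon bearing two methoxy groups and a hydrogen in the other.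

The level B3LYP-D3(BJ)/def2-SVP and electronic energy are common to the four reaction energies; one definition serves both members: right-hand side less left-hand side, taken between the separate, relaxed molecules of the two sides; structures are not part of the comparison: reactants and products are the gas-phase ones in both media; a difference of 1.0 kcal/mol or less is too close to call; above that, the lower reaction energy is the more negative or less positive one.

In the gas phase the cyclobutyl member shows a reaction energy of -37.7 kcal/mol, the dimethoxymethyl member one of -41.2 kcal/mol; the difference comes to 3.5 kcal/mol, and the lower value belongs to the dimethoxymethyl member.

The cyclobutyl member has a reaction energy of -37.7 kcal/mol in a conductor-like polarizable continuum model of toluene, the dimethoxymethyl member one of -41.2 kcal/mol: a difference of 3.5 kcal/mol, and the dimethoxymethyl member lies lower.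

Run the dimethoxymethyl member's reaction forwards and the cyclobutyl member's backwards, on paper: the energy of that exchange is the dimethoxymethyl member's reaction energy less the cyclobutyl member's.

Putting the conductor-like model of toluene in place of the gas phase shifts the cyclobutyl member's reaction energy by 0.0 kcal/mol and the dimethoxymethyl member's by 0.0 kcal/mol: the difference stays at -3.5 kcal/mol, the same to the tenth.

From 357 reactions of this class 461 pairs were formed and counted: this change of medium shifts a reaction energy by 0.2 kcal/mol and the difference within a pair by 0.2 kcal/mol, median sizes; in eight pairs out of ten the difference changes by at most 0.4 kcal/mol; ranking is possible in the gas phase for 393 pairs: in the conductor-like model of toluene the ranking comes out the same in 387, opposite in none, too close to call in 6; this pair was itself counted.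

For a pair of the class that was not counted, take the difference in the conductor-like model of toluene to be its value in the gas phase: within 0.4 kcal/mol of that value eight times out of ten; the ranking is kept in 387 of 393 ranked pairs; in this class one reaction energy alone shifts no more than a difference changes: 0.2 kcal/mol against 0.2 kcal/mol in the median; what is measured is the change of medium, not the error of the continuum model.

In this pair the difference is the same to the tenth at both settings, within the rule's 0.4 kcal/mol; the ranking is the same both times: the dimethoxymethyl member lies lower in the gas phase and in the conductor-like model of toluene.

How often such an estimate holds was counted on some computed cases of the class; for further cases it may hold less often.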